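Step under study: `COC(=O)[N-:5][N+:3](C)=[CH2:1].CO[C:8]#[CH:6]>>COC(=O)[N:5]1[N:3](C)[CH2:1][C:8](OC)=[CH:6]1`.

Two bonds have to be made: C1-C8 and N5-C6. No bond in the drawing breaks outright. C1-N3 drops to a single bond, and C8-C6 goes from a triple bond to a double bond.

Reading the left side, N3 carries the formal plus charge, a methyl group and the methylene end C1. N5 carries the formal minus charge and the methoxycarbonyl group. In the second molecule, C8 bears the methoxy group and C6 bears the hydrogen. The methylene end therefore joins the carbon with the methoxy group, and N5 joins the carbon with the hydrogen. The bond between the two nitrogens stays, and the formal charges are gone on the right. The product `COC(=O)N1C=C(OC)CN1C` has a five-membered ring.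

The step drawn here, read from left to right, is a 1,3-dipolar cycloaddition of an azomethine imine to an alkyne.

The word "barrier" needs care, since one saddle point can carry several correct numbers. How high is the saddle point? Counted from where? How far does the number move from one level of theory to another?

For these notes, unless the sentence names something else, read every energy as electronic energy at ωB97M-V/def2-TZVP on geometries from B3LYP-D3(BJ)/def2-SVP in the gas phase and every barrier as measured from the separated molecules.

On that convention, the step has an 8.7 kcal/mol barrier in electronic energy above the separated molecules at ωB97M-V/def2-TZVP//B3LYP-D3(BJ)/def2-SVP in the gas phase.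

Now the starting point of the count. The two molecules also meet in a minimum at the reactant end of the path, and that minimum is a second zero. From there, the step faces a 15.1 kcal/mol barrier in electronic energy above the complex of the two partners at ωB97M-V/def2-TZVP//B3LYP-D3(BJ)/def2-SVP in the gas phase.

How far apart do the two zeros lie on the level that made the geometries? Counted from the complex of the two partners the barrier in electronic energy at B3LYP-D3(BJ)/def2-SVP in the gas phase is 8.5 kcal/mol higher than counted from the separated molecules. One caution: in a basis of this size each partner borrows the other's basis functions once the two are close, which lowers the complex and the transition state by a few kcal/mol against the separated molecules (basis-set superposition).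

Next comes the level of theory, with the structures kept fixed. What does each level give for the same saddle point? Level after level on the same structures (the saddle point and the minima on both sides, from B3LYP-D3(BJ)/def2-SVP), the barrier in electronic energy above the separated molecules in the gas phase reads 4.8 kcal/mol at B3LYP-D3(BJ)/def2-SVP, 11.1 kcal/mol at B3LYP/6-31G(d), 6.7 kcal/mol at PBE0-D3(BJ)/def2-TZVP, 11.0 kcal/mol at ωB97X-D/def2-TZVP and 8.7 kcal/mol at ωB97M-V/def2-TZVP.

I also want each shift against the level of the geometries, written out one by one. In electronic energy in the gas phase, the change from B3LYP-D3(BJ)/def2-SVP to B3LYP/6-31G(d)//B3LYP-D3(BJ)/def2-SVP raises the barrier, counted from the separated molecules, by 6.3 kcal/mol. Next, in electronic energy in the gas phase, the change from B3LYP-D3(BJ)/def2-SVP to PBE0-D3(BJ)/def2-TZVP//B3LYP-D3(BJ)/def2-SVP raises the barrier, counted from the separated molecules, by 1.9 kcal/mol. Likewise, in electronic energy in the gas phase, the change from B3LYP-D3(BJ)/def2-SVP to ωB97X-D/def2-TZVP//B3LYP-D3(BJ)/def2-SVP raises the barrier, counted from the separated molecules, by 6.2 kcal/mol.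

Last comes the far end of the path, the neutral ring with its double bond between C8 and C6.

The path shows a reaction energy that comes to -61.9 kcal/mol in electronic energy between the minima at the two ends of the path at B3LYP-D3(BJ)/def2-SVP in the gas phase.

The step has a reaction energy that comes to -63.1 kcal/mol in electronic energy between the minima at the two ends of the path at ωB97M-V/def2-TZVP//B3LYP-D3(BJ)/def2-SVP in the gas phase.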